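Student: How far does the barrier of this hydrogen shift from carbon to nitrogen differ between the two kinds of calculation, and what should I allow for on a next step of its kind?

Tutor: Start with what stands on the reacting atoms in `C[C@]1(C#N)[NH:8][CH2:1]1>>C[C@]1(C#N)[NH2+:8][CH-:1]1`. C1 is a ring methylene carrying H1 and one further hydrogen, and N8 is a ring nitrogen carrying one hydrogen. The methyl group and the cyano group both sit on the third ring atom, a carbon bonded to C1 and to N8. In this step, as in every member of its class, a hydrogen-nitrogen bond forms and a carbon-hydrogen bond breaks; the members are steps that start from one molecule, all from two public data sets and recomputed here. The class takes in which changing bonds share an atom and leaves out all else in a structure; in size the members go up to 9 non-hydrogen atoms.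

The reactant is an aziridine, neutral as drawn: a three-membered ring with one nitrogen. C1 and N8 are ring neighbours. The C1-H1 bond breaks, and the N8-H1 bond forms. In the bookkeeping of the drawing, the bonding pair of C1-H1 stays on C1 as a lone pair, and the lone pair of N8 makes the new bond to H1. The product, an isomer of the reactant, is new in its formal charges: N8 now bears two hydrogens and a positive charge, and C1 bears one hydrogen and a negative charge.

On geometries from B3LYP-D3(BJ)/def2-SVP throughout: electronic energies in the gas phase, with barriers from the minimum at the reactant end of the path. At B3LYP-D3(BJ)/def2-SVP this step's barrier is 69.5 kcal/mol, at ωB97M-V/def2-TZVP 68.2 kcal/mol: a move by -1.3 kcal/mol. For that change the class's median is -0.8 kcal/mol over 223 steps computed alike; eight of ten lie between -2.2 kcal/mol and +1.9 kcal/mol; this step lies inside that span. The class's median move, -0.8 kcal/mol, is smaller than the allowance, so it is the allowance that counts; the barrier at ωB97M-V/def2-TZVP of a next step computed alike is estimated by its barrier at B3LYP-D3(BJ)/def2-SVP with the class's median added, give or take 2.7 kcal/mol: of the steps counted, eight of ten or more bear that out. This step's own barriers, 69.5 kcal/mol at B3LYP-D3(BJ)/def2-SVP and 68.2 kcal/mol at ωB97M-V/def2-TZVP, differ by 1.3 kcal/mol; adding the median gives 68.7 kcal/mol and leaves 0.5 kcal/mol: within the allowance. The 223 steps counted include this step.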